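`O=[C:10]1[O:9][C@@H:11]2[CH:5]=[CH:7][C@@:2]1(F)[CH:4]=[C:3]2C(F)F`

How high is the barrier of this step, and which of the many numbers on offer should I call the barrier?

Let us start with the drawing. The fluorine sits on the bridgehead C2, which also carries the carbonyl carbon C10. The other bridgehead, C11, holds a hydrogen and the ring oxygen O9, and its neighbour C3 bears the difluoromethyl group. The carbon ring has six atoms, C2, C7, C5, C11, C3 and C4, with double bonds between C5 and C7 and between C3 and C4. In full, the step is `O=[C:10]1[O:9][C@@H:11]2[CH:5]=[CH:7][C@@:2]1(F)[CH:4]=[C:3]2C(F)F>>O=[C:10]=[O:9].FC(F)[c:3]1[cH:11][cH:5][cH:7][c:2](F)[cH:4]1`. The step drawn here, read from left to right, is a retro-Diels-Alder loss of carbon dioxide from the bicyclic adduct of a 2-pyrone and an alkyne. Two bonds break in it, C2-C10 and C11-O9, and carbon dioxide leaves the six-membered ring behind.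

From these structures the forecaster reasoned that the reaction would be strongly downhill. It reasoned that the ring would become aromatic and that carbon dioxide would leave as an exceptionally stable molecule. The forecaster pictured a single concerted fragmentation. The forecaster thought that the forming aromatic ring should ease the climb as well. The fluorine on C2 should have only a slight effect on the barrier. The difluoromethyl group on C3 should stay mostly a spectator.

Before we attach a number, we have to agree on what is being counted. For everything below, the level is ωB97M-V/def2-TZVP//B3LYP-D3(BJ)/def2-SVP in the gas phase and the energies are given in electronic energy, unless something else is named; a barrier is counted from the reactant at its lowest located minimum. Take the bare electronic energy as the starting point, and the calculation gives an 18.9 kcal/mol barrier in electronic energy above the reactant at its lowest located minimum at ωB97M-V/def2-TZVP//B3LYP-D3(BJ)/def2-SVP in the gas phase. Concerning the height of that saddle point, the blind forecast of 26.0 kcal/mol for the barrier in electronic energy above the reactant at its lowest located minimum at ωB97M-V/def2-TZVP//B3LYP-D3(BJ)/def2-SVP in the gas phase came out 7.1 kcal/mol too high.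

Each number that comes next belongs to the same saddle point, and only the kind of energy changes. With zero-point energy included, the saddle point stands at a 17.3 kcal/mol barrier in electronic energy with zero-point energy above the reactant at its lowest located minimum at ωB97M-V/def2-TZVP//B3LYP-D3(BJ)/def2-SVP in the gas phase. Enthalpy comes next, with a 17.4 kcal/mol barrier in enthalpy above the reactant at its lowest located minimum at ωB97M-V/def2-TZVP//B3LYP-D3(BJ)/def2-SVP in the gas phase. The harmonic treatment brings us to a 17.1 kcal/mol barrier in free energy (harmonic, 1 atm) above the reactant at its lowest located minimum at ωB97M-V/def2-TZVP//B3LYP-D3(BJ)/def2-SVP in the gas phase. The treatment of low modes after Grimme gives a 17.1 kcal/mol barrier in free energy (low modes after Grimme, 1 atm) above the reactant at its lowest located minimum at ωB97M-V/def2-TZVP//B3LYP-D3(BJ)/def2-SVP in the gas phase.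

One choice remains, the standard state. A standard state fixes the reference concentration at which each dissolved species is counted, and a free energy is quoted for that reference. At the molar reference, the harmonic treatment yields a 17.1 kcal/mol barrier in free energy (harmonic, 1 M) above the reactant at its lowest located minimum at ωB97M-V/def2-TZVP//B3LYP-D3(BJ)/def2-SVP in the gas phase. Low modes after Grimme at that reference yield a 17.1 kcal/mol barrier in free energy (low modes after Grimme, 1 M) above the reactant at its lowest located minimum at ωB97M-V/def2-TZVP//B3LYP-D3(BJ)/def2-SVP in the gas phase.

Now for where the step leads. The path ends with a -51.2 kcal/mol reaction energy in electronic energy between the minima at the two ends of the path at ωB97M-V/def2-TZVP//B3LYP-D3(BJ)/def2-SVP in the gas phase. The same two minima show a -57.3 kcal/mol reaction energy in electronic energy between the minima at the two ends of the path at B3LYP-D3(BJ)/def2-SVP in the gas phase. The separated molecules show a -47.7 kcal/mol reaction energy in electronic energy between the separate, relaxed molecules of the two sides at ωB97M-V/def2-TZVP//B3LYP-D3(BJ)/def2-SVP in the gas phase. The blind forecast of -47.0 kcal/mol for the reaction energy in electronic energy between the separate, relaxed molecules of the two sides at ωB97M-V/def2-TZVP//B3LYP-D3(BJ)/def2-SVP in the gas phase came out 0.7 kcal/mol too high, which counts as a hit.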